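`CC[C@@]1(C(=O)OC)C[C@@H:5]2[CH:9]=[N:4][C@@:6]1(C)[N:3]=[N:1]2>>CC[C@@]1(C(=O)OC)C[CH:5]=[CH:9][N:4]=[C:6]1C.[N:1]#[N:3]`

`COC(=O)[C@]1(SC)C[C@@H:5]2[CH:9]=[N:4][C@@:6]1(C)[N:3]=[N:1]2>>COC(=O)[C@]1(SC)C[CH:5]=[CH:9][N:4]=[C:6]1C.[N:1]#[N:3]`

One class holds both reactions shown: taken from left to right as drawn, either one is a retro-Diels-Alder loss of dinitrogen from the bridged adduct of an azine and an alkene or allene.

The single change between the two structures is one group: the ethyl member carries an ethyl group where the methylthio member carries a methylthio group, bound through its sulfur. On the left-hand side of each reaction stands one bridged molecule with C5 and C6 as its bridgeheads. Three bridges of two atoms join them: N1 and N3; C9 and N4; and a methylene group with the carbon that bears the ester group and the changed group. On the right-hand side stand two molecules: dinitrogen and a single six-membered ring that holds one nitrogen. In both members, C6-N3 and N1-C5 break. N3-N1 rises to a triple bond in the dinitrogen. In the ring, C5-C9 rises to a double bond and C6-N4 rises to a double bond, while C9-N4 drops to a single bond. On the left-hand side, the changed group stands on an unlabelled ring carbon bonded directly to C6, which puts it next to an atom whose bonds change. C5 lies further off, reached from that carbon through the methylene group. On the right-hand side, the carbon with the changed group is again the neighbour of C6, and C6 there carries the double bond to N4.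

The four numbers rest on the structures optimised at B3LYP-D3(BJ)/def2-SVP, on which the harmonic frequencies are computed at the same level; neither the level nor the medium changes: each number is a reaction energy at B3LYP-D3(BJ)/def2-SVP in the gas phase; a reaction energy is, for both members, the difference between the separate, relaxed molecules of the two sides, left-hand side subtracted from right-hand side; lower means further towards the negative; at 1.0 kcal/mol or less apart, two reaction energies are too close to call; the zero-point-corrected energy of a molecule is its electronic energy together with what its harmonic vibrations hold at absolute zero.

The ethyl member's reaction energy in electronic energy amounts to -30.8 kcal/mol, the methylthio member's to -34.7 kcal/mol, so that the methylthio member lies 3.9 kcal/mol lower.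

In the zero-point-corrected energy the reaction energy of the ethyl member is -34.9 kcal/mol and that of the methylthio member -38.5 kcal/mol; the two differ by 3.6 kcal/mol, with the methylthio member the lower.

Subtracting the ethyl member's reaction energy from the methylthio member's gives the energy of a formal exchange: the methylthio member's reaction forwards, the ethyl member's backwards.

From electronic energy to the zero-point-corrected energy, -4.1 kcal/mol is the shift of the ethyl member's reaction energy and -3.8 kcal/mol that of the methylthio member's; that takes the difference from -3.9 kcal/mol to -3.6 kcal/mol: a change of 0.3 kcal/mol.

From 385 reactions of this class 416 pairs were formed and counted: this change of the kind of energy shifts a reaction energy by 4.1 kcal/mol and the difference within a pair by 0.1 kcal/mol, median sizes; in eight pairs out of ten the difference changes by at most 0.2 kcal/mol; of 191 pairs with a lower member in electronic energy, that member is still the lower in the zero-point-corrected energy in 183, the other one in none, and the call is too close in 8; this pair was itself counted for the class.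

For a pair of the class that was not counted, estimate the difference in the zero-point-corrected energy by the one in electronic energy; eight times out of ten the two lie within 0.2 kcal/mol; in 183 of the 191 ranked pairs the lower member stays the same; for a single reaction energy the median shift is 4.1 kcal/mol: at least twice a difference's 0.1 kcal/mol; the counts compare one setting with the other and give no verdict on the harmonic treatment.

Carried over unchanged, this pair's difference would be off by 0.3 kcal/mol, outside the 0.2 kcal/mol allowed; the ranking is the same both times: the methylthio member lies lower in electronic energy and in the zero-point-corrected energy.

How often such an estimate holds was counted on some computed cases of the class; for further cases it may hold less often.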